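`Cl/[CH:1]=[CH:7]\[CH:9]=[CH2:4].O=C1C=CC(=O)[CH:8]=[C:5]1Br`

Two carbon-carbon bonds have to be made here, C4-C8 and C1-C5, and no bond is broken outright. The diene `Cl/[CH:1]=[CH:7]\[CH:9]=[CH2:4]` offers its two terminal carbons: C1, which bears the chlorine, and C4, the methylene end. The quinone `O=C1C=CC(=O)[CH:8]=[C:5]1Br` offers the ring double bond between C8 and C5, where C5 bears the bromine. As the two new bonds close, C4-C9, C7-C1 and C8-C5 each drop to a single bond, while C9-C7 rises to a double bond. The product `O=C1C=CC(=O)[C@@H:8]2[CH2:4][CH:9]=[CH:7][C@@H:1](Cl)[C@:5]12Br` thus holds a new six-membered carbocycle fused to the quinone ring along C8-C5, with chlorine and bromine on neighbouring carbons, C1 and C5.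

At the saddle point the reacting atoms form a ring of six, and the arrangement located is the endo one. This saddle point and the minima on both sides of it were optimised at B3LYP-D3(BJ)/def2-SVP; every other level discussed below is a single point on those structures.

What remains open is a matter of numbers. How high is the barrier at the level of the optimisation? What do the other levels assign to the same step, and how large is each shift against the geometry's own level? A convention comes before any value: unless something else is named, an energy here is an electronic energy at B3LYP-D3(BJ)/def2-SVP in the gas phase, and a barrier is counted from the separated molecules.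

For the barriers, with the saddle point and the minima on both sides kept as optimised at B3LYP-D3(BJ)/def2-SVP, the barrier in electronic energy above the separated molecules in the gas phase comes to 14.1 kcal/mol at B3LYP-D3(BJ)/def2-SVP, 28.0 kcal/mol at B3LYP/def2-SVP, 18.9 kcal/mol at B3LYP-D3(BJ)/def2-TZVP, 11.5 kcal/mol at PBE0-D3(BJ)/def2-SVP and 23.4 kcal/mol at ωB97M-V/def2-TZVP.

The reaction energies form a separate set. The level of the optimisation yields a reaction energy of -41.6 kcal/mol in electronic energy between the separate, relaxed molecules of the two sides at B3LYP-D3(BJ)/def2-SVP in the gas phase. With the dispersion term left out, the calculation gives a reaction energy of -28.1 kcal/mol in electronic energy between the separate, relaxed molecules of the two sides at B3LYP/def2-SVP//B3LYP-D3(BJ)/def2-SVP in the gas phase. Next stands a reaction energy of -33.1 kcal/mol in electronic energy between the separate, relaxed molecules of the two sides at B3LYP-D3(BJ)/def2-TZVP//B3LYP-D3(BJ)/def2-SVP in the gas phase. The remaining two entries are a reaction energy of -50.9 kcal/mol in electronic energy between the separate, relaxed molecules of the two sides at PBE0-D3(BJ)/def2-SVP//B3LYP-D3(BJ)/def2-SVP in the gas phase and a reaction energy of -43.5 kcal/mol in electronic energy between the separate, relaxed molecules of the two sides at ωB97M-V/def2-TZVP//B3LYP-D3(BJ)/def2-SVP in the gas phase.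

The shifts of the barrier are taken in the same order of levels. For the dispersion term, at B3LYP-D3(BJ)/def2-SVP, in electronic energy, the D3(BJ) dispersion term lowers the barrier, counted from the separated molecules, by 13.9 kcal/mol. For the basis set, in electronic energy in the gas phase, the change from B3LYP-D3(BJ)/def2-SVP to B3LYP-D3(BJ)/def2-TZVP//B3LYP-D3(BJ)/def2-SVP raises the barrier, counted from the separated molecules, by 4.8 kcal/mol. Then, in electronic energy in the gas phase, the change from B3LYP-D3(BJ)/def2-SVP to PBE0-D3(BJ)/def2-SVP//B3LYP-D3(BJ)/def2-SVP lowers the barrier, counted from the separated molecules, by 2.7 kcal/mol. Finally, in electronic energy in the gas phase, the change from B3LYP-D3(BJ)/def2-SVP to ωB97M-V/def2-TZVP//B3LYP-D3(BJ)/def2-SVP raises the barrier, counted from the separated molecules, by 9.3 kcal/mol.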